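Start with what you can read off the drawing, the groups on and next to the reacting atoms: `CCO[C:11]1=[CH:1][C@H:4]2[CH2:8][CH2:10][C@@H:7]1[C:2](C#N)=[C:5]2C#N>>CCO[c:11]1[cH:1][cH:4][c:5](C#N)[c:2](C#N)[cH:7]1.[CH2:8]=[CH2:10]`. As drawn, from left to right, this step is a retro-Diels-Alder loss of an alkene from a bicyclooctadiene to an arene.

Which atom carries what? C4 and C7 are the two bridgehead carbons, each with one hydrogen, and three bridges join them. One bridge is C1 and C11, joined by a double bond: C1 carries a hydrogen and is bonded to C4, while C11 carries an ethoxy group through its oxygen and is bonded to C7. The second bridge is C5 and C2, again joined by a double bond, and each of these two carbons carries a cyano group; C5 is bonded to C4, and C2 is bonded to C7. The third bridge is the saturated one, the two methylene carbons C8 and C10, with C8 on C4 and C10 on C7.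

Which bonds have to go? Two break: C4-C8 and C7-C10. Both belong to the saturated bridge, and each ends at a bridgehead. What becomes of the two methylene carbons? C10-C8 rises to a double bond. They leave as ethene, `C=C`. And what becomes of the rest? C4-C1, C4-C5, C11-C7 and C7-C2 each gain double-bond character, while C1-C11 and C2-C5, the two double bonds of the reactant, drop in order. The six carbons of those two bridges and the two bridgeheads now make up one ring, that of the arene `CCO[c:11]1[cH:1][cH:4][c:5](C#N)[c:2](C#N)[cH:7]1`. In it C4 and C7 each bear a hydrogen and no methylene carbon.

Both barriers count from the reactant at its lowest located minimum, at B3LYP-D3(BJ)/def2-SVP, with geometries and harmonic frequencies of that level, as an ideal gas at 298.15 K and 1 atm; in this class one molecule passes through the saddle point.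

The Gibbs free energy of activation is the electronic barrier plus the changes in zero-point energy and thermal enthalpy, plus the entropy term, which is minus the temperature times the change in entropy.

This reaction's barrier: 32.5 kcal/mol in electronic energy, 29.3 kcal/mol in free energy; the correction is -3.2 kcal/mol.

The entropy term alone comes to -0.6 kcal/mol: a single molecule keeps its translation and nearly all its rotation on the way to the saddle point.

In the 113 reactions counted for this class the median correction is -3.0 kcal/mol, four in five from -3.4 kcal/mol to -2.7 kcal/mol; here it lies inside that range.

For a further reaction of the class: its electronic barrier less 3.0 kcal/mol, margin 0.4 kcal/mol: enough in at least four of five counted reactions.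

Here: 32.5 kcal/mol less 3.0 kcal/mol leaves 29.5 kcal/mol, against 29.3 kcal/mol computed: 0.2 kcal/mol apart, inside the margin.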